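I start with the drawing: `CS(=O)(=O)[N:1]=[N+:7]=[N-:2].C[C:4]#[CH:8]>>CS(=O)(=O)[n:1]1[n:7][n:2][c:4](C)[cH:8]1`. N1 carries the methanesulfonyl group and is bonded to N7, the central nitrogen of the azide. N2 is the terminal nitrogen, with nothing else on it. On the alkyne side, C4 bears the methyl group and C8 bears a hydrogen. Now I pair the ends. N1 meets C8, the carbon with the hydrogen. N2 meets C4, the carbon with the methyl group. Two bonds form, N1-C8 and N2-C4. I count the product ring: N1, N7, N2, C4 and C8, five atoms. The methanesulfonyl group stays on N1, and the methyl group stays on C4. The step drawn here, read from left to right, is a 1,3-dipolar cycloaddition of an azide to an alkyne.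

Now I need an energy. Here the level is B3LYP-D3(BJ)/def2-SVP in the gas phase, energies are told in electronic energy and a barrier is measured from the separated molecules, save where something else is named. The saddle point and the minima on both sides were optimised at this one level, and every other level is a single point on those geometries. What does a change of level do to this barrier? How high does the barrier stand at each level? And what becomes of the reaction energy?

I take the shifts first, and I fix an order. I begin with the two levels that share a basis set. As computed, from B3LYP-D3(BJ)/def2-SVP to B3LYP/6-31G(d)//B3LYP-D3(BJ)/def2-SVP the barrier, counted from the separated molecules, rises by 3.9 kcal/mol; both barriers are in electronic energy in the gas phase. Next in that pair, from B3LYP-D3(BJ)/def2-SVP to M06-2X/6-31G(d)//B3LYP-D3(BJ)/def2-SVP the barrier, counted from the separated molecules, rises by 3.6 kcal/mol; both barriers are in electronic energy in the gas phase.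

Now comes the level that keeps the basis set of the geometry's own level. Here, from B3LYP-D3(BJ)/def2-SVP to PBE0-D3(BJ)/def2-SVP//B3LYP-D3(BJ)/def2-SVP the barrier, counted from the separated molecules, moves by 0.0 kcal/mol: the two values count as about the same; both barriers are in electronic energy in the gas phase.

I finish with the two levels that share one functional and differ in basis set. With the first of them, from B3LYP-D3(BJ)/def2-SVP to ωB97X-D/6-311+G(d,p)//B3LYP-D3(BJ)/def2-SVP the barrier, counted from the separated molecules, rises by 5.2 kcal/mol; both barriers are in electronic energy in the gas phase. With the second, from B3LYP-D3(BJ)/def2-SVP to ωB97X-D/def2-TZVP//B3LYP-D3(BJ)/def2-SVP the barrier, counted from the separated molecules, rises by 8.1 kcal/mol; both barriers are in electronic energy in the gas phase.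

That settles the shifts, so I write down the barriers themselves, in the same order, with the geometry's own level at the head. In the calculation, the barrier in electronic energy above the separated molecules in the gas phase, always with the saddle point and the minima on both sides as optimised at B3LYP-D3(BJ)/def2-SVP, comes to 14.6 kcal/mol at B3LYP-D3(BJ)/def2-SVP, 18.5 kcal/mol at B3LYP/6-31G(d), 18.2 kcal/mol at M06-2X/6-31G(d), 14.6 kcal/mol at PBE0-D3(BJ)/def2-SVP, 19.8 kcal/mol at ωB97X-D/6-311+G(d,p) and 22.7 kcal/mol at ωB97X-D/def2-TZVP.

Now the two ends of the path, in the same order again. I begin at the geometry's own level, where the step has a -67.1 kcal/mol reaction energy in electronic energy between the separate, relaxed molecules of the two sides at B3LYP-D3(BJ)/def2-SVP in the gas phase. Next comes a -62.8 kcal/mol reaction energy in electronic energy between the separate, relaxed molecules of the two sides at B3LYP/6-31G(d)//B3LYP-D3(BJ)/def2-SVP in the gas phase. Its partner in the pair is a -71.2 kcal/mol reaction energy in electronic energy between the separate, relaxed molecules of the two sides at M06-2X/6-31G(d)//B3LYP-D3(BJ)/def2-SVP in the gas phase. The level with the geometry's basis set gives a -76.3 kcal/mol reaction energy in electronic energy between the separate, relaxed molecules of the two sides at PBE0-D3(BJ)/def2-SVP//B3LYP-D3(BJ)/def2-SVP in the gas phase. Then I reach a -67.8 kcal/mol reaction energy in electronic energy between the separate, relaxed molecules of the two sides at ωB97X-D/6-311+G(d,p)//B3LYP-D3(BJ)/def2-SVP in the gas phase. The final entry is a -64.9 kcal/mol reaction energy in electronic energy between the separate, relaxed molecules of the two sides at ωB97X-D/def2-TZVP//B3LYP-D3(BJ)/def2-SVP in the gas phase.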